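The groups at the reacting atoms can be read straight off the drawing: `C[C:3]#[N+:4][O-:9].O=C1C=C(F)C(=O)[CH:1]=[CH:6]1>>C[C:3]1=[N:4][O:9][C@@H:6]2C(=O)C=C(F)C(=O)[C@H:1]12`. As drawn, from left to right, this step is a 1,3-dipolar cycloaddition of a nitrile oxide to an alkene.

One partner is acetonitrile oxide, `C[C:3]#[N+:4][O-:9]`, a short unbranched chain that runs from a methyl group through C3 and N4 to O9. C3 carries the methyl group and is triply bonded to N4. N4 has a formal plus charge, and O9, at the end of the chain, has a formal minus charge.

The other partner is a benzoquinone with one fluorine, `O=C1[CH:6]=[CH:1]C(=O)C(F)=C1`: a six-membered ring with two carbonyl groups at opposite ring positions and two ring double bonds. C1 and C6 are the two carbons of the double bond that has no fluorine on it. Each bears one hydrogen, and each is joined to a carbonyl carbon of the ring. The fluorine stands on the other double bond, on the ring carbon attached to the carbonyl carbon next to C1. The carbonyl carbon next to C6 has a hydrogen-bearing ring carbon as its other neighbour, so the two ends of the reacting double bond differ.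

The drawing pairs the ends up in one way: C3-C1 forms and O9-C6 forms. C3-N4, a triple bond as drawn, is a double bond in the product, and C1-C6 drops to a single bond.

The product, `C[C:3]1=[N:4][O:9][C@@H:6]2C(=O)C=C(F)C(=O)[C@H:1]12`, has a new ring of five atoms, C3, N4, O9, C6 and C1, fused to the six-membered ring along C1-C6. Its formal charges are gone, C3 now bears the methyl group, C1 and a double bond to N4, and C1 and C6 are each drawn as stereocentres with one hydrogen.

Both barriers count from the separated molecules, at B3LYP-D3(BJ)/def2-SVP in the gas phase, with geometries and harmonic frequencies of that level; in this class two molecules meet at the saddle point. The energy that vibrations keep at absolute zero, the zero-point energy, differs between starting point and saddle point: that difference is added. 3.3 kcal/mol in electronic energy, 4.2 kcal/mol with zero-point energy: a correction of +0.9 kcal/mol. 1,460 reactions of the class are counted: their median correction is +0.8 kcal/mol, and four of five run from +0.2 kcal/mol to +1.2 kcal/mol. Adding 0.8 kcal/mol to the electronic barrier of each of these reactions gave the one with zero-point energy to within 0.6 kcal/mol in at least four cases in five: the margin to keep. For this reaction the sum is 4.1 kcal/mol, the computed barrier 4.2 kcal/mol: a gap of 0.1 kcal/mol, inside the margin.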